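Step to keep for later, read from what sits at the reacting atoms in the drawing: `[BH3-:5][NH3+:4].c1ccc(/[CH:8]=[N:1]/c2ccco2)cc1>>[BH2:5][NH2:4].c1ccc([CH2:8][NH:1]c2ccco2)cc1`. The step drawn here, read from left to right, is a transfer of two hydrogens from an amine borane to an imine.

The amine borane on the left has B5 and N4 directly bonded, with a formal minus charge on B5 and a formal plus charge on N4. Each of these two atoms carries three hydrogens as drawn; H5 is the one that leaves B5, and H4 is the one that leaves N4. The imine has its double bond between C8 and N1. C8 bears a phenyl ring and one hydrogen of its own. N1 bears a furan ring, attached through the ring carbon next to the ring oxygen, and has no hydrogen.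

On the right stand two neutral molecules. In the boron-nitrogen one, B5 and N4 are bonded to each other, with two hydrogens on each and no formal charges. The other is an amine: C8 has two hydrogens, the former H5 among them, and is bonded to the phenyl ring and to N1, while N1 carries the furan ring, C8 and the former H4.

H5 passes from B5 to C8: H5-C8 forms and B5-H5 breaks. H4 passes from N4 to N1: H4-N1 forms and H4-N4 breaks. C8-N1 drops to a single bond.

The two levels differ in how the energy is computed, not in the structures: the geometries are those of B3LYP-D3(BJ)/def2-SVP; by reaction energy is meant the difference between the separate, relaxed molecules of the two sides; the energies are electronic, in the gas phase. At M06-2X/def2-TZVP this step's reaction energy is -24.3 kcal/mol; at ωB97M-V/def2-TZVP it is -24.7 kcal/mol; the shift is -0.4 kcal/mol. For this class (127 counted steps), the shift has a median of +1.2 kcal/mol, eight of ten from +0.8 kcal/mol to +1.6 kcal/mol; this step is among those counted and lies under that span. With a further step of this class in hand, the estimate of the reaction energy at ωB97M-V/def2-TZVP is the value at M06-2X/def2-TZVP plus 1.2 kcal/mol, give or take 0.4 kcal/mol (how far that span reaches from its median); what the margin covers is the shift's spread among the counted steps, not the error of either level. Applied to this step, the rule turns -24.3 kcal/mol into -23.1 kcal/mol (plus 1.2 kcal/mol); the calculation at ωB97M-V/def2-TZVP has -24.7 kcal/mol, 1.6 kcal/mol away, outside the margin.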